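Start with what is drawn. The first partner, `C/[N+:1]([CH2-:8])=[CH:3]/C#N`, has a positively charged nitrogen N1 that carries a methyl group and sits between two carbons. One is C8, a bare methylene end drawn with the negative charge. The other is C3, which bears one hydrogen and the cyano group. The second partner, `CO[CH:2]=[CH2:6]`, is a vinyl ether: C2 carries the methoxy group, and C6 is the unsubstituted methylene end of the double bond.

The product is `CO[C@H:2]1[C@H:3](C#N)[N:1](C)[CH2:8][CH2:6]1`, a five-membered ring holding one nitrogen. Reading the labels across, the cyano-bearing carbon has joined the methoxy-bearing carbon, so C3-C2 forms. The two methylene ends have met as well, so C8-C6 forms. C2-C6 drops to a single bond, and so does N1-C3. The formal charges drawn in the first partner are gone in the ring. The calculation has the transition state in the endo shape.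

Three things are open. How high is the climb? Where on the path does the transition state lie? And how do the two new carbon-carbon bonds stand, in length and bond order, at given points along the way?

Two conventions are needed for the walk along the path. On the bonding side, bond orders are Wiberg bond orders in the IAO basis and charges are IAO charges. On the energy side, unless something else is named, an energy here is an electronic energy at B3LYP-D3(BJ)/def2-SVP in the gas phase, and a barrier is counted from the complex of the two partners.

The place to look on the way up is the pair of gaps between the partners, one at the substituted carbons and one at the methylene ends. In the calculation, 24% into the stretch of the path in which the bonds change, the electronic energy at B3LYP-D3(BJ)/def2-SVP in the gas phase stands at 5.8 kcal/mol above the complex of the two partners; C3-C2 is 2.68 Å long (bond order 0.15), C8-C6 is 2.34 Å long (0.25).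

Next is the top itself and its position. On the computed path the transition state comes at 32% of the stretch of the path in which the bonds change, and judged by how far the bond changes have come, the transition state is early. The height of the climb comes out as a barrier of 6.5 kcal/mol in electronic energy above the complex of the two partners at B3LYP-D3(BJ)/def2-SVP in the gas phase. A single-point energy on the same geometry yields a barrier of 8.6 kcal/mol in electronic energy above the complex of the two partners at ωB97M-V/def2-TZVP//B3LYP-D3(BJ)/def2-SVP in the gas phase.

How is the change in each new bond spread along the path? For the bond between the substituted carbons, C3-C2 reaches half of its change at 58% of the stretch of the path in which the bonds change. For the bond between the methylene ends, C8-C6 reaches half of its change at 41% of that stretch. As to intermediates or a second hump on the way, the path runs in one stage.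

What remains is the product end, where the ring is about to settle and the same two distances are again the thing to watch. There the computed path shows that 98% into the stretch of the path in which the bonds change, the electronic energy at B3LYP-D3(BJ)/def2-SVP in the gas phase stands at 35.7 kcal/mol below the complex of the two partners; C3-C2 is 1.77 Å long (bond order 0.83), C8-C6 is 1.57 Å long (0.98).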